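`CN(C)C(=O)[C@@H:9]1[CH2:1][O:4][C:2]1=O`

Two bonds have to break in this fragmentation, C9-C1 and O4-C2, and both lie in the ring of the reactant. The whole change is `CN(C)C(=O)[C@@H:9]1[CH2:1][O:4][C:2]1=O>>CN(C)C(=O)[CH:9]=[C:2]=O.[CH2:1]=[O:4]`. No new bond appears between atoms that were apart. The remaining changes concern atoms already joined: C9-C2 rises to a double bond, and C1-O4 rises to a double bond.

The reactant, `CN(C)C(=O)[C@@H]1COC1=O`, is a four-membered ring with a dimethylamide group on one of its carbons. In the labelled drawing, `CN(C)C(=O)[C@@H:9]1[CH2:1][O:4][C:2]1=O`, C9 carries the dimethylamide group and one hydrogen and is bonded to C1 and C2. C1 is the ring methylene, O4 is the ring oxygen joined to C1 and C2, and C2 is the ring carbonyl carbon. C9 is the one stereocentre of the reactant, drawn with a defined configuration.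

Cutting C9-C1 and O4-C2 divides the ring across, and each fragment takes two ring atoms. C1 and O4 leave as `[CH2:1]=[O:4]`, where C1 keeps its two hydrogens and O4 has C1 as its only neighbour. C9 and C2 stay with the dimethylamide group and the carbonyl oxygen in `CN(C)C(=O)[CH:9]=[C:2]=O`. In that product C2 has two double bonds, one to C9 and one to its oxygen, and the stereocentre at C9 is gone.

This discussion is confined to that single step, and several matters are open. How high is the barrier? Where on the path does the transition state lie? Does the path run in one stage or several? And do C9-C1 and O4-C2 change together or one after the other? To take these up, the reaction is followed from the reactant end of its path to the product end. What follows is electronic energy at B3LYP-D3(BJ)/def2-SVP in the gas phase wherever nothing else is named, with each barrier counted from the minimum at the reactant end of the path. The bond orders are of Wiberg's kind, in the IAO basis and the charges are IAO charges.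

The two ring bonds that have to go are what there is to look at in the molecule. At 1% of the stretch of the path in which the bonds change the electronic energy at B3LYP-D3(BJ)/def2-SVP in the gas phase is 18.4 kcal/mol above the minimum at the reactant end of the path, with C9-C1 at 1.59 Å (bond order 0.96), O4-C2 at 1.38 Å (1.01).

The eye moves next to the top of the path, the saddle point between the reactant end and the product end. The transition state lies at 60% of the stretch of the path in which the bonds change. The climb to this saddle point comes out as a barrier of 58.3 kcal/mol in electronic energy above the minimum at the reactant end of the path at B3LYP-D3(BJ)/def2-SVP in the gas phase. Beside it stands a barrier of 63.1 kcal/mol in electronic energy above the minimum at the reactant end of the path at ωB97M-V/def2-TZVP//B3LYP-D3(BJ)/def2-SVP in the gas phase.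

The character of the passage comes next. Judged by how far the bond changes have come, the transition state is central. On the question of stages, the path has a single stage.

The sequence of the two ring bonds remains to be taken up. C9-C1 reaches half of its change at 52% of the stretch of the path in which the bonds change, and O4-C2 reaches half of its change at 63% of that stretch. At the transition state, O4-C2 is less advanced than C9-C1.

Beyond the saddle point, the interest lies in what is left of the same two ring bonds on the way to the two product molecules. At 74% of the stretch of the path in which the bonds change the electronic energy at B3LYP-D3(BJ)/def2-SVP in the gas phase is 54.2 kcal/mol above the minimum at the reactant end of the path, with C9-C1 at 2.53 Å (bond order 0.12), O4-C2 at 1.85 Å (0.33).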